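`[C:1]1([CH:7]2[CH2:2][CH2:4][CH2:5][CH2:3][CH2:6]2)=C(c2ccc(c(c2)F)F)/C(CC1)=N/O`

The part that moves is the saturated six-membered ring, C7-C6-C3-C5-C4-C2, which hangs from the alkene carbon C1 of a five-membered ring. Here is the whole molecule: `[C:1]1([CH:7]2[CH2:2][CH2:4][CH2:5][CH2:3][CH2:6]2)=C(c2ccc(c(c2)F)F)/C(CC1)=N/O` The five-membered ring also carries an oxime, and its other alkene carbon holds a difluorophenyl ring. The motion is a cyclohexane ring moving out of its chair. C1 on C7 is equatorial in the starting chair. Both geometries and energies stem from OrbMol v2, a neural network potential.

The forecaster began from the parent ring, reasoning that an ordinary saturated six-membered ring ought to follow the familiar chair-to-twist-boat path, over a crest where several ring torsions approach eclipsing and down to a flexible form that has lost its perfect staggering. The forecaster then looked at C7, the only substituted ring atom, and judged the group there crowded, with the aryl ring on the adjacent alkene carbon pressing against C2 and C6 and staying turned well out of the alkene plane. Opening the torsions around C7 seemed likely to shift the angle between C2 and C6, and the twist-boat could place C1 in a roughly equatorial, isoclinal position. That, the forecaster reasoned, might ease a little of the contact with the aryl group and trim both numbers. The oxime and the fluorines were dismissed as remote spectators. The crest was pictured with its distortion lying away from C7, or with only mild torsional change there, which kept the barrier near the parent value. The final call was a barrier just under the parent's and a twist-boat somewhat above the start, a little under the parent's endpoint.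

Now the calculation itself. The ring sets out as a chair and finishes as a twist-boat. The ring's puckering amplitude reads 0.60 Å at the top, against 0.58 Å in the chair and 0.80 Å in the twist-boat. Energies are gas-phase electronic energy, counted from the starting form. This step has a barrier of 11.3 kcal/mol. The path was traced from a single starting conformer. On the barrier the forecaster gave 10.3 kcal/mol, which is 1.0 kcal/mol too low. The potential imitates ωB97M-V in def2-TZVPD. The step ends 5.8 kcal/mol above its start. The guess for the end minus the start, 5.2 kcal/mol, was 0.6 kcal/mol too low. The twist-boat faces a return barrier of 5.5 kcal/mol. This is the first leg of a ring inversion; the way on to the other chair was not computed.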